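The question is this: for `CO[C:6](OC)=[C:5]=O.C[C:7]#[CH:1]>>CO[C:6]1(OC)[C:5](=O)[C:7](C)=[CH:1]1`, which bonds have to be made and broken between the labelled atoms, what sits at those atoms, and what barrier does the step have?

As drawn, from left to right, this step is a [2+2] cycloaddition of a ketene with an alkyne to a cyclobutenone.

C6-C1 and C5-C7 have to be made. Neither pair of atoms in the two multiple bonds comes apart: C6-C5 drops to a single bond, and C7-C1 drops to a double bond. Each new bond links one carbon of the ketene to one carbon of the alkyne.

The ketene is dimethoxyketene, `CO[C:6](OC)=[C:5]=O`. C6 is its end carbon and carries two methoxy groups, each attached through oxygen, with no hydrogen on this atom. C5 is the middle carbon of the ketene unit, doubly bonded to C6 on one side and to oxygen on the other, and it carries nothing else.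

The alkyne is propyne, `C[C:7]#[CH:1]`. C7 is its internal carbon and carries the methyl group, while C1 is its terminal carbon and carries one hydrogen. C6-C1 therefore joins the carbon with the two methoxy groups to the carbon with the hydrogen, and C5-C7 joins the carbon with the oxygen to the carbon with the methyl group. The methoxy groups and the methyl group take part in none of the bond changes.

The two molecules become one in `CO[C:6]1(OC)[C:5](=O)[C:7](C)=[CH:1]1`, which holds a new four-membered ring closed through C6-C1 and C5-C7. In that ring C6 bears both methoxy groups as a saturated carbon, C5 bears the carbonyl oxygen, C7 bears the methyl group and C1 bears the hydrogen.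

Counted from the separated molecules: electronic energies, gas phase, geometries from B3LYP-D3(BJ)/def2-SVP throughout. From B3LYP-D3(BJ)/def2-SVP to ωB97M-V/def2-TZVP this step's barrier goes from 9.5 kcal/mol to 14.7 kcal/mol: by +5.2 kcal/mol. Eight of ten of the 51 steps of its class computed alike show a move between +5.7 kcal/mol and +7.8 kcal/mol, with a median of +6.7 kcal/mol: this step lies under the lower end of that span. The barrier at B3LYP-D3(BJ)/def2-SVP with the class's median added came within 1.1 kcal/mol of the barrier at ωB97M-V/def2-TZVP in eight of ten or more of these steps: allow for as much on a next step of the class. For this step the sum did not come within the allowance: 16.2 kcal/mol, 1.5 kcal/mol from its barrier at ωB97M-V/def2-TZVP; without the median added the miss is 5.2 kcal/mol; this step is one of the 51 steps counted.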